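`Fc1c(F)c(F)c([C:9]2=[CH:1][CH:2]=[CH:6][C@@H:5]2[SiH3:3])c(F)c1F>>Fc1c(F)c(F)c([C:9]2([SiH3:3])[CH:1]=[CH:2][CH:6]=[CH:5]2)c(F)c1F`

`CO[C:9]1=[CH:1][CH:2]=[CH:6][C@@H:5]1[SiH3:3]>>CO[C:9]1([SiH3:3])[CH:1]=[CH:2][CH:6]=[CH:5]1`

The pair shown is made of two reactions of a single class: from left to right as drawn, a [1,5]-sigmatropic shift of a silyl group around a cyclopentadiene ring each time.

One group separates the two reactions, the one on C9: the pentafluorophenyl member has a pentafluorophenyl group there, bonded through a ring carbon, and the methoxy member has a methoxy group, bonded through its oxygen. The left-hand side of each reaction is a cyclopentadiene ring of five carbons, C9, C1, C2, C6 and C5, with double bonds at C9-C1 and C2-C6. The silyl group, with its silicon Si3, stands on C5, the saturated ring carbon, which also carries a hydrogen. The right-hand side is a cyclopentadiene ring in which C9 is the saturated carbon. In both members the right-hand side has the new bond Si3-C9, and Si3-C5 is gone. C5-C6 and C1-C2 rise to double bonds; C9-C1 and C2-C6 drop to single bonds. The changed group sits on an atom whose bonds change, on both sides of the reaction. On the left-hand side its carbon C9 is a doubly bonded ring atom next to C5, the carbon that holds the silicon. On the right-hand side C9 holds the changed group and Si3 at once.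

A reaction energy is, for both members, the difference between the reactant and the product, each at its lowest located minimum, left-hand side subtracted from right-hand side; the reaction energies compared are electronic ones, for the gas phase; two reaction energies within 1.0 kcal/mol of each other are too close to call; otherwise the more negative one is named as the lower; reactants and products keep the structures optimised at B3LYP-D3(BJ)/def2-SVP, at whichever level their energy is computed.

The pentafluorophenyl member's reaction energy at M06-2X/def2-TZVP amounts to 7.5 kcal/mol, the methoxy member's to 14.5 kcal/mol, so that the pentafluorophenyl member lies 7.0 kcal/mol lower.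

The pentafluorophenyl member has a reaction energy of 6.9 kcal/mol at ωB97M-V/def2-TZVP, the methoxy member one of 14.1 kcal/mol: the pentafluorophenyl member is lower in reaction energy by 7.2 kcal/mol.

On paper, the methoxy member's reaction forwards and the pentafluorophenyl member's backwards add up to an exchange, whose energy is the methoxy member's reaction energy less the pentafluorophenyl member's.

The shifts from M06-2X/def2-TZVP to ωB97M-V/def2-TZVP are -0.6 kcal/mol (the pentafluorophenyl member) and -0.4 kcal/mol (the methoxy member); the difference was +7.0 kcal/mol and becomes +7.2 kcal/mol: a change of 0.2 kcal/mol.

Within the class (132 counted pairs from 107 reactions), a pair's difference changes by a median of 0.3 kcal/mol, against 0.4 kcal/mol for a reaction energy alone, both as sizes; in eight pairs out of ten the change is 0.6 kcal/mol or less; of 114 pairs with a lower member at M06-2X/def2-TZVP, that member is still the lower at ωB97M-V/def2-TZVP in 111, the other one in none, and the call is too close in 3; that count includes this pair.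

For a pair of the class that was not counted, take the difference at ωB97M-V/def2-TZVP to be its value at M06-2X/def2-TZVP: within 0.6 kcal/mol of that value eight times out of ten; in 111 of the 114 ranked pairs the lower member stays the same; the 0.3 kcal/mol of a difference compares with 0.4 kcal/mol for a reaction energy on its own: larger, though not double; what is measured is the change of level, not the error of either level.

In this pair the difference changes by 0.2 kcal/mol, within the rule's 0.6 kcal/mol; and the pentafluorophenyl member keeps the lower reaction energy from M06-2X/def2-TZVP to ωB97M-V/def2-TZVP.

How often such an estimate holds was counted on some computed cases of the class; for further cases it may hold less often.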